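Groups on the reacting atoms first, straight off the drawing, for later me: `Fc1cccc([C:1](=[O:2])[N-:9][N+:8]#[C:6]c2ccccc2)c1>>Fc1cccc(-[c:1]2[o:2][c:6](-c3ccccc3)[n:8][n:9]2)c1`. As drawn, from left to right, this step is a ring closure of an N-acyl nitrile imine to a 1,3,4-oxadiazole.

The reactant is one open chain of five reacting atoms: O2, C1, N9, N8, C6. C1 is the carbonyl carbon. It carries O2 through a double bond, N9 through a single bond, and a fluorophenyl ring whose fluorine stands meta to the point of attachment. N9 has the formal negative charge and stands between C1 and N8. N8 has the formal positive charge and is triple-bonded to C6. C6 bears an unsubstituted phenyl ring and nothing else. No hydrogen stands on any of the five atoms, and neither aryl ring has a bond on the list of changes. The ends of the chain are O2 and C6, and those two atoms have to meet.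

One bond forms: C6-O2, joining the ends of the chain. No bond breaks. Three bonds change order. C6-N8 drops to a double bond. C1-O2 drops to a single bond. N9-C1 rises to a double bond. The product, `Fc1cccc(-[c:1]2[n:9][n:8][c:6](-c3ccccc3)[o:2]2)c1`, is neutral, with no formal charges left. It holds a new five-membered ring of two carbons, two nitrogens and one oxygen, with the oxygen linking the two carbons. On that ring C1 bears the fluorophenyl ring, C6 bears the phenyl ring, and N8 and N9 bear no substituent.

Both barriers are electronic energies in the gas phase, counted from the reactant at its lowest located minimum, on geometries from B3LYP-D3(BJ)/def2-SVP. At B3LYP-D3(BJ)/def2-SVP this step's barrier is 6.6 kcal/mol, at ωB97M-V/def2-TZVP 5.3 kcal/mol: a move by -1.3 kcal/mol. Over 44 steps of the class, computed alike, that change has a median of -1.4 kcal/mol; its middle eight tenths run from -2.2 kcal/mol to -1.3 kcal/mol: this step lies at the upper edge of that span. A next step of this class computed alike: its barrier at B3LYP-D3(BJ)/def2-SVP plus the class's median, give or take 0.8 kcal/mol, is what to expect at ωB97M-V/def2-TZVP: it held in eight of ten or more of these steps. This step's own sum, 5.2 kcal/mol, misses its barrier at ωB97M-V/def2-TZVP by 0.1 kcal/mol: within the allowance.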